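Given `CCC(=O)[C@H:1]([CH:8]=[CH2:5])[N+:6](C)(C)[O-:4]>>CCC(=O)/[CH:1]=[CH:8]/[CH2:5][O:4][N:6](C)C`, how do I follow the making of C5-O4 and the breaking of C1-N6?

The step drawn here, read from left to right, is a [2,3]-Meisenheimer rearrangement of an allylic amine oxide.

Take the reactant atom by atom. C1 is a stereocentre as drawn: it carries one hydrogen, the ketone carbon of the propanoyl group, C8 of the vinyl group, and N6. N6 bears two methyl groups and O4, and it has a formal positive charge. O4 has a formal negative charge and no other partner. C5 is the methylene end of the vinyl group, with a double bond to C8.

Now the changes. C5-O4 forms between that methylene end and the negatively charged oxygen. C1-N6 breaks, which takes the nitrogen off C1. C8-C1 rises to a double bond, drawn trans in the product, and C5-C8 drops to a single bond. In the product the ketone carbonyl stands directly on this new double bond, and a chain runs from C5 through O4 to N6. Neither O4 nor N6 has a formal charge there, and the product has no stereocentre.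

One level serves throughout, B3LYP-D3(BJ)/def2-SVP, and the energies are electronic; barriers are heights above the reactant at its lowest located minimum; every structure stays as optimised in the gas phase; a solvent model changes the energy alone. For this step the calculation gives a barrier of 8.8 kcal/mol in the gas phase and of 9.7 kcal/mol in a conductor-like polarizable continuum model of toluene: a change of +0.9 kcal/mol. Among the steps counted for the class, 91 in all, the median shift of the barrier is +2.4 kcal/mol; eight of ten lie between +1.1 kcal/mol and +3.1 kcal/mol; this step, itself counted, lies below that span. With a further step of the class in view, the class's rule gives that step's barrier in the conductor-like model of toluene as the one in the gas phase plus 2.4 kcal/mol; the margin on that is 1.3 kcal/mol, the span's greatest distance from the median; the margin is on the shift alone, not on how true the continuum model is; the margin of this class is larger than half of its median shift (1.3 kcal/mol against 2.4 kcal/mol): in eight of ten counted steps the barrier shifts the same way, by +1.1 kcal/mol at one end and +3.1 kcal/mol at the other, so the class gives the direction and not the size. On the present step 8.8 kcal/mol plus 2.4 kcal/mol comes out at 11.2 kcal/mol, beside 9.7 kcal/mol computed in the conductor-like model of toluene, a distance of 1.5 kcal/mol, outside the margin; with nothing added the gap would be 0.9 kcal/mol: on this step the rule does worse than leaving the barrier as it is. On the same geometries the more reliable ωB97M-V/def2-TZVP gives this step a gas-phase barrier of 18.3 kcal/mol.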